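On seeing the structures, the forecaster thought of a proton handed over inside one molecule. It reasoned that the carbon next to the charged nitrogen would be a strong base. It reasoned further that the hydrogen on the saturated ring carbon should be acidic.

What do the drawings themselves say? The reactant is `NC1=C[CH2:5][CH:1]=[N+:4]1[CH2-:7]`. N4 bears a formal positive charge and the exocyclic C7 a formal negative one. C5 is a saturated ring carbon that carries H5, and it is bonded to C1, which is drawn with a double bond to N4. The product is `Nc1c[cH:5][cH:1][n:4]1[CH3:7]`, a neutral ring with a methyl group on N4. Between the two drawings C5-H5 breaks and C7-H5 forms. The reacting atoms H5, C5, C1, N4 and C7 make a ring of five atoms at the transition state.

What did the forecaster make of the driving force? It expected the product to be strongly stabilised, since the charges would vanish and the ring would gain its missing pair of electrons. The forecaster concluded that the step should release much energy, and that the transition state should therefore look like the reactant. It pictured a comfortable cyclic arrangement for the hydrogen. From this the forecaster expected the breaking bond to be only somewhat stretched and the forming bond to be still long. It also expected the cyclic arrangement and the driving force to keep the barrier down.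

Where does the hydrogen stand in the calculated geometries? The calculation gives a C5-H5 distance of 1.10 Å in the reactant as the data set optimised it. The saddle point shows 1.39 Å for C5-H5 and 1.91 Å for C7-H5 at the transition state. In the methyl group the calculation gives a C7-H5 distance of 1.09 Å in the product as the data set optimised it. The vibrational analysis of the saddle point gives a single imaginary frequency of 1324i cm-1.

How far has each bond changed at the saddle point? A word on the quantities: the charges are IAO charges and the bond orders are of Wiberg's kind, in the IAO basis, at B3LYP-D3(BJ)/def2-SVP on the data set's geometries. The calculation gives a bond order of 0.53 for C5-H5 at the transition state and a bond order of 0.39 for C7-H5. On each bond's share: C5-H5 has made 42% of its change in bond order, and C7-H5 has made 39% of its change in bond order. On the pair: C5-H5 and C7-H5 are about equally far along at the transition state. The ring skeleton shows a bond order of 1.30 for C1-C5 at the transition state and a bond order of 1.09 for C7-N4.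

How are the charges distributed? The calculation gives C7 with a charge of -0.44 e in the reactant as the data set optimised it and H5 with a charge of 0.14 e. At the saddle point it gives C7 with a charge of -0.38 e at the transition state and H5 with a charge of 0.06 e.

How high is the barrier? For the energies, the level is ωB97X-D3/def2-TZVP in the gas phase and the energies are given in enthalpy, unless something else is named; a barrier is counted from the reactant as the data set optimised it. Bond orders, charges and any energy named at B3LYP-D3(BJ)/def2-SVP are ours, on the geometries of the data set of Grambow, Pattanaik and Green; the energies at ωB97X-D3/def2-TZVP are that set's own; it checked that the motion of the imaginary mode fits the bonds that change, and it reports no path followed down from the saddle point. The data set lists this step in the opposite direction: the side told here as the reactant is the one that it lists as the product, and the barrier told here is counted from the data set's own energies of the saddle point and of that side. The calculation gives a 52.1 kcal/mol barrier in enthalpy at ωB97X-D3/def2-TZVP in the gas phase (above the reactant as the data set optimised it). For the two sides it gives a -51.9 kcal/mol reaction energy in enthalpy at ωB97X-D3/def2-TZVP in the gas phase (between the two sides as the data set optimised them). The way back has a reverse barrier of 104.0 kcal/mol in enthalpy at ωB97X-D3/def2-TZVP in the gas phase (above the product as the data set optimised it).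

What became of the forecast, item by item? On the breaking bond: the blind forecast of 1.30 Å for C5-H5 at the transition state is 0.09 Å shorter than the calculated value and counts as a hit. On the forming bond: the forecast of 1.48 Å for C7-H5 is 0.43 Å shorter than the calculated value. On the look of the saddle point: the blind forecast that the transition state would be early does not hold: this is a central transition state. On the barrier: the blind forecast of 18.0 kcal/mol for the barrier in enthalpy at ωB97X-D3/def2-TZVP in the gas phase (above the reactant as the data set optimised it) lies 34.1 kcal/mol under the calculated value.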